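Two bonds have to be made in `CC[N:1]=[N+:7]=[N-:8].c1cc(C[C:9]#[CH:2])co1>>CC[n:1]1[n:7][n:8][cH:2][c:9]1Cc1ccoc1`: N1-C9 and N8-C2. None is drawn as broken.

Take the partners one at a time. In `CC[N:1]=[N+:7]=[N-:8]` the three nitrogens stand in a chain, N1, N7, N8, with the ethyl group on N1, a formal positive charge on N7 and a formal negative charge on N8. In `[CH:2]#[C:9]Cc1ccoc1` the triple bond joins C2 and C9: C2 is the terminal carbon and carries a hydrogen, while C9 carries the methylene group that leads to the furan ring. That ring is drawn unchanged on both sides.

Now read the connections in `CC[n:1]1[n:7][n:8][cH:2][c:9]1Cc1ccoc1`. N1 is joined to C9 and N8 to C2, and the new ring has five members: N1, N7, N8, C2 and C9. The ethyl group and the methylene group stand on the neighbouring ring atoms N1 and C9, and the hydrogen stays on C2, beside N8. N1-N7, N7-N8 and C9-C2 remain as edges of that ring. As drawn, from left to right, this step is a 1,3-dipolar cycloaddition of an azide to an alkyne.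

Two conventions apply to all that comes next. Unless something else is named, barriers are counted from the complex of the two partners and given in electronic energy, in the gas phase, at B3LYP-D3(BJ)/def2-SVP. The bond orders are of Wiberg's kind, in the IAO basis and the charges are IAO charges.

Start with N1 and C9, and with N8 and C2, the two pairs that have to be bonded. What separates each pair on the climb? In the calculation, the point at 25% of the stretch of the path in which the bonds change has an electronic energy at B3LYP-D3(BJ)/def2-SVP in the gas phase of 18.3 kcal/mol above the complex of the two partners, with 2.26 Å for N1-C9 (bond order 0.21), 2.20 Å for N8-C2 (0.25).

The transition state is the next place to find on the path. Where does the transition state lie? 30% of the stretch of the path in which the bonds change lies before the transition state. The two forming bonds have made 22% of their change in bond order at the transition state, on average: by that measure (under 40% early, over 60% late) it is early; where it lies on the way, in per cent of the stretch, is another measure.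

Its height remains open. How high does the transition state stand? The calculation gives an 18.6 kcal/mol barrier at B3LYP-D3(BJ)/def2-SVP in the gas phase, in electronic energy, above the complex of the two partners. Beside it stands a 23.4 kcal/mol barrier at ωB97M-V/def2-TZVP//B3LYP-D3(BJ)/def2-SVP in the gas phase, in electronic energy, above the complex of the two partners.

Next come the same two pairs, N1 with C9 and N8 with C2, beyond the transition state. What distances and bond orders do they have there? On the computed path, the point at 50% of the stretch of the path in which the bonds change has an electronic energy at B3LYP-D3(BJ)/def2-SVP in the gas phase of 11.5 kcal/mol above the complex of the two partners, with 2.02 Å for N1-C9 (bond order 0.51), 1.88 Å for N8-C2 (0.65). The point at 50% of that stretch is not the path's end: its energy stands 81.0 kcal/mol above the minimum at the product end of the path. The whole path carries a reaction energy of -69.5 kcal/mol at B3LYP-D3(BJ)/def2-SVP in the gas phase, in electronic energy, between the minima at the two ends of the path.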